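Across `O=C1C[CH:3]([OH:5])C1>>[H][H].O=C1C[C:3](=[O:5])C1`, the bond to be made is H5-H3, and the bonds to be broken are C3-H3 and O5-H5. A class here gathers steps in which the same bonds change; in this step a hydrogen-hydrogen bond forms, a carbon-hydrogen bond breaks, a hydrogen-oxygen bond breaks and a carbon-oxygen single bond becomes a double bond; its fellow members are steps that start from one molecule, from two public data sets, recomputed here. The sorting looks at the changing bonds and at which of them share an atom, at nothing beyond in the molecule; the members hold up to 9 non-hydrogen atoms. The reactant is a cyclobutanone, a ring of four carbon atoms with one ketone carbonyl group. Across the ring from the carbonyl carbon stands C3, a secondary alcohol carbon. C3 carries the hydrogen H3 and the hydroxyl oxygen O5, and O5 carries the hydrogen H5. The two remaining bonds of C3 run to ring methylene groups, and each of these groups is joined in turn to the carbonyl carbon. The two hydrogens that must meet therefore sit on neighbouring atoms, with a single bond as drawn between C3 and O5. Both hydrogens come from one molecule, one from carbon and one from oxygen. At the saddle point, the reacting atoms C3, H3, H5 and O5 form a ring of four atoms. O5-C3 rises to a double bond. The organic product is a cyclobutanedione, in which C3 bears O5 as a second ketone carbonyl oxygen and carries no hydrogen. The other product is molecular hydrogen, made of H3 and H5. Electronic energies in the gas phase, barriers from the minimum at the reactant end of the path; both levels on geometries from B3LYP-D3(BJ)/def2-SVP. At B3LYP/def2-SVP this step's barrier is 88.8 kcal/mol, at B3LYP-D3(BJ)/def2-SVP 88.1 kcal/mol: a move by -0.7 kcal/mol. Over 106 steps of the class, computed alike, that change has a median of -0.5 kcal/mol; its middle eight tenths run from -1.0 kcal/mol to -0.3 kcal/mol: this step lies inside that span. A small median move, -0.5 kcal/mol: the allowance is what to mind; take the barrier at B3LYP/def2-SVP of a next step computed alike and add the median of its class; the barrier at B3LYP-D3(BJ)/def2-SVP should lie within 0.5 kcal/mol of that: in the class itself that held for eight of ten or more of the steps. 0.7 kcal/mol is this step's miss with nothing added, 0.2 kcal/mol its miss with the median added (88.8 kcal/mol gives 88.3 kcal/mol, against 88.1 kcal/mol at B3LYP-D3(BJ)/def2-SVP); the second is within the allowance. The 106 steps counted include this step.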